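`C[C:7]1=[C:1](c2ccc(F)cc2)[CH2:3][C:6](=O)[O:9][CH2:8]1`

Start with what you can read off the drawing. C3 is a methylene group that sits between C1, which carries the fluorophenyl group, and C6, the carbonyl carbon of the ester group. C8 is a second methylene group, bonded to the ester oxygen O9 and to C7, and C7 carries the methyl group. C1 and C7 share the double bond of the ring.

Now here is the step as drawn: `C[C:7]1=[C:1](c2ccc(F)cc2)[CH2:3][C:6](=O)[O:9][CH2:8]1>>C[C:7]([C:1](c1ccc(F)cc1)=[CH2:3])=[CH2:8].O=[C:6]=[O:9]`.

The step drawn here, read from left to right, is a retro-hetero-Diels-Alder loss of carbon dioxide from a 3,6-dihydro-2-pyranone to a diene.

You can see which bonds go: C3-C6 and C8-O9 break, and C6 leaves with O9 as carbon dioxide. In the same drawing C1-C7 drops to a single bond, while C3-C1, C7-C8 and O9-C6 each rise to a double bond.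

What would you predict from these structures alone? The forecaster reasoned that the electrons would reorganize in a cycle through one transition state, so a single stage with no intermediate should follow. The forecaster judged C8-O9 to be the weaker and more polar bond, and it expected C8-O9 to run ahead of C3-C6 until C3-C6 caught up near the top. The forecaster reasoned that the reaction would be roughly thermoneutral, so it expected a transition state near the middle of the path. The forecaster judged the loss of carbon dioxide to be thermally demanding but accessible, and it guessed a value for the barrier.

Two conventions before we walk the path. Barriers are counted from the minimum at the reactant end of the path; unless something else is named they are given in electronic energy, in the gas phase, at B3LYP-D3(BJ)/def2-SVP. Bond orders are Wiberg bond orders in the IAO basis.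

Keep your eye on C3-C6 and C8-O9 as you go: at 24% of the stretch of the path in which the bonds change the electronic energy at B3LYP-D3(BJ)/def2-SVP in the gas phase is 27.9 kcal/mol above the minimum at the reactant end of the path, with C3-C6 at 1.55 Å (bond order 0.90), C8-O9 at 1.90 Å (0.64).

How high is the top? The climb comes out as a 37.3 kcal/mol barrier in electronic energy above the minimum at the reactant end of the path at B3LYP-D3(BJ)/def2-SVP in the gas phase. Beside it stands a 43.7 kcal/mol barrier in electronic energy above the minimum at the reactant end of the path at ωB97M-V/def2-TZVP//B3LYP-D3(BJ)/def2-SVP in the gas phase. On the height of the barrier, the blind forecast of 38.0 kcal/mol for the barrier in electronic energy above the minimum at the reactant end of the path at B3LYP-D3(BJ)/def2-SVP in the gas phase came out 0.7 kcal/mol too high, which counts as a hit.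

Where does the transition state lie? The transition state lies at 52% of the stretch of the path in which the bonds change. The blind forecast that the transition state would be central holds: judged by how far the bond changes have come, the transition state is central.

Do C3-C6 and C8-O9 change together or one after the other? C8-O9 is half changed at 37% of the stretch of the path in which the bonds change, and C3-C6 is half changed at 65% of that stretch. The blind forecast that C8-O9 would change before C3-C6 along the path holds: along the path C8-O9 changes before C3-C6. As for the shape of the path, the forecast that the path would run in one stage holds: along the path the bonds change in one stage.

Look again at C3-C6 and C8-O9: at 99% of the stretch of the path in which the bonds change the electronic energy at B3LYP-D3(BJ)/def2-SVP in the gas phase is 17.8 kcal/mol above the minimum at the reactant end of the path, with C3-C6 at 2.34 Å (bond order 0.09), C8-O9 at 2.58 Å (0.02). At 99% of that stretch the path is not yet at its end: the energy there lies 18.2 kcal/mol above the minimum at the product end of the path. The calculation gives a reaction energy in electronic energy between the minima at the two ends of the path at B3LYP-D3(BJ)/def2-SVP in the gas phase that comes to -0.4 kcal/mol.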